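`CC(=O)[N-:3][N+:8](C)=[CH2:1].COC(=O)C[C:9]#[CH:7]`

C1-C9 and N3-C7 are the two bonds to make in `CC(=O)[N-:3][N+:8](C)=[CH2:1].COC(=O)C[C:9]#[CH:7]>>COC(=O)C[C:9]1=[CH:7][N:3](C(C)=O)[N:8](C)[CH2:1]1`. The step drawn here, read from left to right, is a 1,3-dipolar cycloaddition of an azomethine imine to an alkyne.

What are the two molecules? The one on the left, `[CH2:1]=[N+:8](C)[N-:3]C(C)=O`, is a chain of C1, N8 and N3. C1 carries two hydrogens and is double-bonded to N8. N8 carries a methyl group and the formal positive charge, and it is bonded to N3. N3 carries the formal negative charge and an acetyl group. Its partner, `[CH:7]#[C:9]CC(=O)OC`, is a methyl ester whose methylene group links the ester carbonyl carbon to C9. C9 is triple-bonded to C7, and C7 carries one hydrogen.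

What stands on the product side? `COC(=O)C[C:9]1=[CH:7][N:3](C(C)=O)[N:8](C)[CH2:1]1` is one neutral molecule. It holds a five-membered ring with two nitrogens side by side. The new bond C1-C9 joins the carbon with two hydrogens to the carbon with the ester side chain, and the new bond N3-C7 joins the acetyl-bearing nitrogen to the carbon with one hydrogen.

Which bonds are gone? No two atoms bonded on the left stand unbonded on the right. C1-N8 drops to a single bond, and C9-C7, triple in the alkyne, is a double bond in the product.

Electronic energies in the gas phase are used throughout; the geometries come from B3LYP-D3(BJ)/def2-SVP and stay the same at both levels; reaction energies are differences between the separate, relaxed molecules of the two sides. For this step the calculation gives a reaction energy of -59.9 kcal/mol at B3LYP/def2-SVP and of -67.8 kcal/mol at B3LYP-D3(BJ)/def2-SVP: the reaction energy shifts by -7.9 kcal/mol. Within the class, over 448 counted steps, the shift has its median at -8.1 kcal/mol; -9.6 kcal/mol to -6.9 kcal/mol holds eight of ten; this step, one of those counted, lies inside that span. For a further step of this class, its reaction energy at B3LYP/def2-SVP less 8.1 kcal/mol stands for the one at B3LYP-D3(BJ)/def2-SVP, usually to within 1.5 kcal/mol, that span's farthest reach from its median; the margin tells how well the one level can stand in for the other in this class, not how accurate either is. On this step: -59.9 kcal/mol less 8.1 kcal/mol gives -68.0 kcal/mol, against -67.8 kcal/mol at B3LYP-D3(BJ)/def2-SVP; the two values lie 0.2 kcal/mol apart, inside the margin; without the median shift the two values lie 7.9 kcal/mol apart.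

How often such an estimate holds was counted on some computed cases of the class; for further cases it may hold less often.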